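We begin with the atoms that flank the moving bond in compound P, `C1CCC(CC1)[NH:6]C(=O)Cn1[n:9][c:7]([c:5](-[c:1]2ccc(cc2Cl)Cl)[n:2]1)-[c:8]1[cH:3]cc(c[c:4]1[Cl:10])Cl`. Around C8-C7 of compound P, C5 bears an aryl ring, N9 is bare, C4 bears a chlorine and C3 bears a hydrogen. The step, each time, is a rotation around the bond that joins two aromatic rings, by way of the flat form. On our board the frame is a triazole ring, and the nitrogen between N2 and N9 carries an acetamide arm that ends in a cyclohexyl group. The neural network potential OrbMol v2 supplied the geometries and energies. Both aryl rings are dichlorophenyl groups, each with its second chlorine across the ring from the point of attachment, and they sit on adjacent carbons, C5 and C7. Going through the plane brings C4 of compound P past N9 and C3 past C5. Where C4 of compound P passes N9, the nearest approach is Cl10···N9 at 2.90 Å. The twist of one ring against the other of compound P moves from about 55° through 5° at the saddle to about 65°. C5-C1 of compound P turns as well on the way. We mark H6 on the amide nitrogen and N2 in the triazole ring, bonded to C5, and we follow that pair along the path. At the start H6···N2 of compound P is 3.0 Å, at the saddle point 3.0 Å, at the end 2.3 Å.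

Next we draw compound Q, `c1[cH:15][c:19]([c:16](Cl)cc1)-[c:11]1[n+:13]([O-:14])on[c:12]1-[c:17]1c(cccc1)Cl`, where the axis joins C11 of a furoxan ring to C19 of a chlorophenyl ring. Of the four atoms beside the axis of compound Q, C16 bears a chlorine, C15 bears a hydrogen, N13 bears an N-oxide oxygen and C12 bears an aryl ring. Both aryl rings here carry a single chlorine, placed beside the point of attachment. Going through the plane brings N13 of compound Q past C15 and C12 past C16. At the transition state, where N13 of compound Q meets C15, O14···H15 is down to 1.96 Å. The twist of one ring against the other of compound Q moves from about 55° through 4° in the transition state to about 55°. A turn about C12-C17 of compound Q comes with the motion.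

Our last drawing is compound R, `c1c2[c:26]([c:20](-[c:23]3[cH:25]cc(c[c:27]3Cl)O)[c:24](oc2cc(c1)O)=O)[CH2:28]C`, a coumarin frame with a hydroxyl group on its benzene ring and an aryl ring on C20. Around C20-C23 of compound R, C26 bears a methylene carbon, C24 bears a carbonyl oxygen, C27 bears a chlorine and C25 bears a hydrogen. That methylene carbon, C28, belongs to an ethyl group, and the aryl ring carries a hydroxyl group across the ring from C23. At the transition state C26 of compound R faces C25 and C24 faces C27. Where C26 of compound R passes C25, H28···H25 closes to 1.86 Å at the transition state. At the transition state the twist of one ring against the other of compound R comes to 7°; it is about 80° at the start and about 85° at the end. C28-C26 of compound R turns as well on the way.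

How do the barriers rank across these drawings? Each molecule has one computed saddle point here, and more may exist. We keep the same bookkeeping for all of them. The potential was trained to match ωB97M-V/def2-TZVPD. Now we go down the board in the order we drew it. Barriers start from the starting minimum, as gas-phase electronic energy. First we write a 6.0 kcal/mol barrier for compound P beside the triazole. A single starting conformer stands behind each barrier. The step of compound P ends 1.8 kcal/mol above its start. Beside the furoxan we put a climb of 11.6 kcal/mol to the saddle point for compound Q. The end of compound Q lies 1.2 kcal/mol above the start. The coumarin gets a 30.6 kcal/mol barrier for compound R. The end of compound R lies at 0.3 kcal/mol against the start, which counts as level. Ranked by rising barrier: compound P, compound Q, compound R. Looking back over the board, we see a triazole, a furoxan and a coumarin, and the amide arm appears on the first frame alone. These molecules differ in more than the groups next to the axis.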